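Start with what you can read off the drawing of the step, `C[CH:6](C)[O:8]/[CH:1]=[N:2]\[NH:3]N>>C[CH:6](C)[N@@H+:3](N)/[N:2]=[CH:1]\[O-:8]`. The reacting carbon C6 carries two methyl groups and one hydrogen, which makes it the middle carbon of an isopropyl group, and it is tied to O8. O8 stands on C1, a carbon with one hydrogen and a double bond to N2, and N2 is joined to N3, which bears one hydrogen and an amino group. A class here gathers steps in which the same bonds change; in this step a carbon-nitrogen bond forms and a carbon-oxygen bond breaks; its fellow members are steps that start from one molecule, from two public data sets, recomputed here. The sorting looks at the changing bonds and at which of them share an atom, at nothing beyond in the molecule; the members hold up to 10 non-hydrogen atoms. What kind of molecule is the reactant? It is an open chain, uncharged as drawn, with no ring anywhere. Counting atoms other than hydrogen, you have four carbons, one oxygen and three nitrogens. How far apart along the chain are O8 and N3? C1 and N2 stand between them. Which bonds change as drawn? C6-O8 breaks and C6-N3 forms, and the isopropyl group passes from oxygen to nitrogen. What is new in the product? N3 now bears the isopropyl group beside its hydrogen, its amino group and N2, and it carries a formal positive charge. O8, bonded to C1 alone, carries a formal negative charge. Barriers from the minimum at the reactant end of the path, in electronic energy, in the gas phase, on geometries optimised at B3LYP-D3(BJ)/def2-SVP. At B3LYP-D3(BJ)/def2-SVP this step's barrier is 40.4 kcal/mol, at ωB97M-V/def2-TZVP 47.3 kcal/mol: a move by +6.9 kcal/mol. Eight of ten of the 120 steps of its class computed alike show a move between -2.1 kcal/mol and +3.6 kcal/mol, with a median of -0.6 kcal/mol: this step lies over the upper end of that span. The class's median move, -0.6 kcal/mol, is smaller than the allowance, so it is the allowance that counts; for a next step computed alike expect the barrier at ωB97M-V/def2-TZVP within 4.2 kcal/mol of its barrier at B3LYP-D3(BJ)/def2-SVP plus the class's median: in the class itself that held for eight of ten or more of the steps. Left as it stands, this step's 40.4 kcal/mol at B3LYP-D3(BJ)/def2-SVP lies 6.9 kcal/mol from its barrier at ωB97M-V/def2-TZVP; once the median is added the distance is 7.5 kcal/mol (the sum: 39.8 kcal/mol): outside the allowance; here the barrier at B3LYP-D3(BJ)/def2-SVP taken as it is lies nearer than the sum. This step belongs to the 120 steps counted.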